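Look at the step as drawn, with the two reactants on the left and the product on the right: `C[N+:9](=[CH2:5])[N-:2]C(=O)c1ccccc1.CS[C:3]#[CH:8]>>CS[C:3]1=[CH:8][CH2:5][N:9](C)[N:2]1C(=O)c1ccccc1`. As drawn, from left to right, this step is a 1,3-dipolar cycloaddition of an azomethine imine to an alkyne. What has to be made, and what has to be broken? Two new bonds form, C5-C8 and N2-C3. The drawing marks no bond as breaking outright. C5-N9 drops to a single bond, and C8-C3, triple on the left, is double on the right.

Now, what are the molecules? On the left you have two partners. In the larger one, C5 is a methylene carbon, double-bonded to N9. N9 carries a methyl group and a formal positive charge. Its neighbour N2 carries a formal negative charge and a benzoyl group, attached through the carbonyl carbon. The smaller partner is an alkyne with a methylthio group on C3 and one hydrogen on C8.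

And the right side? It is one molecule with a five-membered ring. Its ring atoms, in order, are C3, C8, C5, N9 and N2, and N2 closes back on C3. Where have the formal charges gone? You will find none on N9 or N2 in the product, and each nitrogen has three single bonds. Which ends have met? The carbon bearing the methylthio group is bonded to the nitrogen bearing the benzoyl group, and the methylene carbon C5 is bonded to C8, which carries the hydrogen.

The energies are electronic, in the gas phase; reaction energies are differences between the separate, relaxed molecules of the two sides; one set of geometries, optimised at B3LYP-D3(BJ)/def2-SVP, serves both levels. This step's reaction energy is -59.2 kcal/mol at B3LYP-D3(BJ)/def2-SVP and -57.2 kcal/mol at ωB97M-V/def2-TZVP; that is a shift of +2.0 kcal/mol. For this class (137 counted steps), the shift has its median at +1.7 kcal/mol; +0.7 kcal/mol to +2.8 kcal/mol holds eight of ten; this step, one of those counted, lies inside that span. As to a further step of the class, add 1.7 kcal/mol to the value at B3LYP-D3(BJ)/def2-SVP, and the result estimates that step's reaction energy at ωB97M-V/def2-TZVP, give or take 1.1 kcal/mol, that span's farthest reach from its median; that margin is on the change of level alone. For this step the rule yields -59.2 kcal/mol plus 1.7 kcal/mol, that is -57.5 kcal/mol; the calculation at ωB97M-V/def2-TZVP has -57.2 kcal/mol; the two values lie 0.3 kcal/mol apart, inside the margin.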